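Take two small molecules and ask what they can do with each other. In `N#CC[C:2]#[CH:9]`, C2 carries the chain that ends in the cyano group, and C9 is the terminal carbon with its own hydrogen. In `C[S:7][OH:4]`, S7 carries a methyl group and O4, and O4 carries H4. Now keep your pencil on H4. It leaves O4, and it and S7 both go onto the carbon-carbon triple bond, one on each carbon. How many ways are there of doing that? Two.

One path is drawn as `N#CC[C:2]#[CH:9].C[S:7][OH:4]>>C[S@@:7]([C:2](CC#N)=[CH2:9])=[O:4]`. Here C2-S7 forms, C9-H4 forms and O4-H4 breaks. The other path is drawn as `N#CC[C:2]#[CH:9].C[S:7][OH:4]>>C[S@:7](/[CH:9]=[CH:2]/CC#N)=[O:4]`. Here C9-S7 forms, C2-H4 forms and O4-H4 breaks. You see that each path makes two bonds and breaks one. In each product the drawn triple bond between the two carbons has become a double bond, and O4 is still attached, now by a double bond instead of a single one, to sulfur, which keeps its methyl group. The whole difference is which carbon takes sulfur and which carbon takes hydrogen, and you can read that much off the drawings. Everything else is open. How far have the new bonds come at each transition state? Which path has the lower barrier, and by how much? What sets the two transition states apart?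

Start with the path that puts sulfur on C2. To follow a bond along a path you need a measure, and bond orders are Wiberg bond orders in the IAO basis and charges are IAO charges, at B3LYP-D3(BJ)/def2-SVP. How far has the new bond to sulfur come at the saddle point? In the calculation, C2-S7 stands at 48% of its change in bond order at the transition state of the sulfur at more substituted carbon path. And the new bond to hydrogen? Here C9-H4 stands at 34% of its change in bond order. What about the bond that H4 is leaving? At the transition state of the sulfur at more substituted carbon path, O4-H4 and C9-H4 are about equally far along.

Now turn to the path that puts sulfur on C9, and ask the same questions. At this saddle point, C9-S7 stands at 47% of its change in bond order at the transition state of the sulfur at less substituted carbon path, and C2-H4 stands at 30% of its change in bond order. Which of the changing bonds has come furthest here? At the transition state of the sulfur at less substituted carbon path, C9-S7 is further along than C2-H4, and C9-S7 is further along than O4-H4 at the transition state of the sulfur at less substituted carbon path. For the two bonds to H4, O4-H4 and C2-H4 are about equally far along at the transition state of the sulfur at less substituted carbon path. And where do the two saddle points lie along their paths? The transition state is early in both paths.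

How high are they? Energies come in at this point, and unless something else is named, an energy here is an electronic energy at ωB97M-V/def2-TZVP on geometries from B3LYP-D3(BJ)/def2-SVP in the gas phase and a barrier is counted from the separated molecules. Put the two paths side by side: from the sulfur at less substituted carbon path to the sulfur at more substituted carbon path the barrier in electronic energy above the separated molecules at ωB97M-V/def2-TZVP//B3LYP-D3(BJ)/def2-SVP in the gas phase goes down by 2.1 kcal/mol, from 12.7 kcal/mol to 10.6 kcal/mol. On that comparison, the sulfur at more substituted carbon path is favoured over the sulfur at less substituted carbon path, of the paths computed.

What about the products? The path with sulfur on C2 comes to a reaction energy of -33.6 kcal/mol in electronic energy between the separate, relaxed molecules of the two sides at ωB97M-V/def2-TZVP//B3LYP-D3(BJ)/def2-SVP in the gas phase on the sulfur at more substituted carbon path. The path with sulfur on C9 comes to a reaction energy of -34.6 kcal/mol in electronic energy between the separate, relaxed molecules of the two sides at ωB97M-V/def2-TZVP//B3LYP-D3(BJ)/def2-SVP in the gas phase on the sulfur at less substituted carbon path.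

Then what sets the two transition states apart? Part of the answer is what they share: the two paths are about the same in the share of its change in bond order that O4-H4 has made, the charge on S7, the charge on O4 and the charge on H4, all at the transition state. Look instead at the two carbons of the triple bond, where the paths part. With sulfur going to C2, the saddle point carries a charge of -0.34 e on C9 at the transition state of the sulfur at more substituted carbon path and a charge of -0.05 e on C2. With sulfur going to C9, it carries a charge of -0.20 e on C9 at the transition state of the sulfur at less substituted carbon path and a charge of -0.18 e on C2.

You can also read the barriers at the level used for the geometries: the barrier in electronic energy above the separated molecules at B3LYP-D3(BJ)/def2-SVP in the gas phase on the sulfur at less substituted carbon path, 7.1 kcal/mol, is higher than that on the sulfur at more substituted carbon path, 4.5 kcal/mol.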